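`CO[C:9](=O)[C@:8]1(C)[CH:2]=[CH:5][C:3](c2ccoc2)=[CH:4]1`

Two groups sit on ring carbon C8 in the reaction `CO[C:9](=O)[C@:8]1(C)[CH:2]=[CH:5][C:3](c2ccoc2)=[CH:4]1>>CO[C:9](=O)[C@@H:4]1[C:8](C)=[CH:2][CH:5]=[C:3]1c1ccoc1`: a methyl group and the ester group, whose carbon is C9. The ring has five carbon atoms. One neighbour of C8 is C2; the other is C4, which carries a hydrogen and is double-bonded to C3, the carbon with the furyl group. On the product side the ester group sits on C4, and C8 is an alkene carbon that keeps its methyl group.

The new bond C9-C4 forms and C9-C8 breaks. C8-C2 rises to a double bond, C3-C5 rises to a double bond, C4-C3 drops to a single bond and C5-C2 drops to a single bond.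

The step drawn here, read from left to right, is a [1,5]-sigmatropic shift of an acyl group around a cyclopentadiene ring.

What should the structures lead one to anticipate? One would expect the ester carbon to be a good migrating group. The forecaster reasoned that its carbonyl could accept electron density from the diene at the transition state. The forecaster argued that this should make the barrier lower than an alkyl group would need. The forecaster reasoned that a carbon-carbon bond would still have to be largely broken at the transition state. For the end of the path, three changes should favour the product. C4 would be a tertiary carbon in place of the quaternary C8. The methyl group would sit on an alkene carbon and donate to it. The furyl group would stand at the end of the diene and should conjugate along all of it. The forecaster concluded that the step should run downhill.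

How high is the climb? Barriers are counted from the reactant at its lowest located minimum; unless something else is named they are given in electronic energy, in the gas phase, at ωB97M-V/def2-TZVP//B3LYP-D3(BJ)/def2-SVP. The calculation gives a barrier in electronic energy above the reactant at its lowest located minimum at ωB97M-V/def2-TZVP//B3LYP-D3(BJ)/def2-SVP in the gas phase that comes to 31.1 kcal/mol. The blind forecast of 25.0 kcal/mol for the barrier in electronic energy above the reactant at its lowest located minimum at ωB97M-V/def2-TZVP//B3LYP-D3(BJ)/def2-SVP in the gas phase lies 6.1 kcal/mol under the calculated value.

What does the kind of energy do to that figure? Adding zero-point energy leaves a barrier in electronic energy with zero-point energy above the reactant at its lowest located minimum at ωB97M-V/def2-TZVP//B3LYP-D3(BJ)/def2-SVP in the gas phase that comes to 29.7 kcal/mol. Enthalpy brings a barrier in enthalpy above the reactant at its lowest located minimum at ωB97M-V/def2-TZVP//B3LYP-D3(BJ)/def2-SVP in the gas phase that comes to 29.5 kcal/mol. The harmonic free energy has a barrier in free energy (harmonic, 1 atm) above the reactant at its lowest located minimum at ωB97M-V/def2-TZVP//B3LYP-D3(BJ)/def2-SVP in the gas phase that comes to 30.9 kcal/mol. Treating the low modes after Grimme yields a barrier in free energy (low modes after Grimme, 1 atm) above the reactant at its lowest located minimum at ωB97M-V/def2-TZVP//B3LYP-D3(BJ)/def2-SVP in the gas phase that comes to 30.2 kcal/mol.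

A standard state fixes the reference for counting each species, and a free energy for dissolved molecules refers to a fixed concentration rather than a fixed pressure. The molar standard state gives the harmonic treatment a barrier in free energy (harmonic, 1 M) above the reactant at its lowest located minimum at ωB97M-V/def2-TZVP//B3LYP-D3(BJ)/def2-SVP in the gas phase that comes to 30.9 kcal/mol. With the low modes after Grimme, the molar figure is a barrier in free energy (low modes after Grimme, 1 M) above the reactant at its lowest located minimum at ωB97M-V/def2-TZVP//B3LYP-D3(BJ)/def2-SVP in the gas phase that comes to 30.2 kcal/mol.

What do other levels give on the same geometries? The barrier in electronic energy above the reactant at its lowest located minimum in the gas phase, always with the saddle point and the minima on both sides as optimised at B3LYP-D3(BJ)/def2-SVP, comes to 28.0 kcal/mol at B3LYP-D3(BJ)/def2-SVP, 28.7 kcal/mol at M06-2X/6-31G(d), 27.0 kcal/mol at PBE0-D3(BJ)/def2-TZVP and 31.1 kcal/mol at ωB97M-V/def2-TZVP. Going from B3LYP-D3(BJ)/def2-SVP to M06-2X/6-31G(d)//B3LYP-D3(BJ)/def2-SVP, in electronic energy in the gas phase, moves the barrier, counted from the reactant at its lowest located minimum, by 0.7 kcal/mol, which counts as about the same.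

Where does the step lead? The path ends with a reaction energy of -2.6 kcal/mol in electronic energy between the minima at the two ends of the path at ωB97M-V/def2-TZVP//B3LYP-D3(BJ)/def2-SVP in the gas phase. The geometry's own level has a reaction energy of -4.8 kcal/mol in electronic energy between the minima at the two ends of the path at B3LYP-D3(BJ)/def2-SVP in the gas phase. The isomers show a reaction energy of -4.4 kcal/mol in electronic energy between the separate, relaxed molecules of the two sides at ωB97M-V/def2-TZVP//B3LYP-D3(BJ)/def2-SVP in the gas phase. The blind forecast of -4.0 kcal/mol for the reaction energy in electronic energy between the separate, relaxed molecules of the two sides at ωB97M-V/def2-TZVP//B3LYP-D3(BJ)/def2-SVP in the gas phase lies 0.4 kcal/mol over the calculated value and counts as a hit.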